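Bonds to make and break in `CS[C:6]([O:4][C@@H:9](C(F)(F)F)[CH2:3]C)=[S:5]>>C/[CH:3]=[CH:9]\C(F)(F)F.CS[C:6](=[O:4])[SH:5]`: H3-S5 forms, while H3-C3 and C9-O4 break. As drawn, from left to right, this step is a Chugaev elimination.

Now the reactant, atom by atom. It is a single neutral molecule, `C[CH2:3][C@@H:9]([O:4][C:6](=[S:5])SC)C(F)(F)F`, a dithiocarbonate ester. C6 is the carbon of the dithiocarbonate group, and it carries three things: a methylthio group, S5 as a doubly bonded sulfur, and O4 as a singly bonded oxygen. O4 ties this group to C9. C9 is a stereocentre as drawn: besides O4 it bears a trifluoromethyl group, one hydrogen and C3. C3 is a methylene carbon, with C9, a methyl group, H3 and one further hydrogen around it. Of those two hydrogens, H3 is the one that ends up on S5.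

Three other bonds change their order: C3-C9 rises to a double bond, O4-C6 rises to a double bond, and C6-S5 drops to a single bond. At the saddle point the reacting atoms form a ring of six atoms, running C3, H3, S5, C6, O4, C9 and back to C3.

The one molecule comes apart into two neutral products. The first, `C/[CH:3]=[CH:9]\C(F)(F)F`, is an alkene with the new double bond between C3 and C9: C3 now bears the methyl group and one hydrogen, C9 the trifluoromethyl group and one hydrogen, and the two groups are drawn cis. The second, `CS[C:6](=[O:4])[SH:5]`, has a new carbonyl at C6, still with its methylthio group, and S5 is now a thiol sulfur bearing the former H3.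

On geometries from B3LYP-D3(BJ)/def2-SVP throughout: electronic energies in the gas phase, with barriers from the reactant at its lowest located minimum. 49.0 kcal/mol at M06-2X/def2-TZVP, 47.7 kcal/mol at ωB97M-V/def2-TZVP: this step's barrier moves by -1.3 kcal/mol between the two. The 105 steps of its class computed alike show -1.6 kcal/mol in the median for that change, eight of ten between -2.0 kcal/mol and -1.1 kcal/mol: this step lies inside that span. The barrier at M06-2X/def2-TZVP with the class's median added came within 0.5 kcal/mol of the barrier at ωB97M-V/def2-TZVP in eight of ten or more of these steps: allow for as much on a next step of the class. For this step the sum is 47.4 kcal/mol and the barrier at ωB97M-V/def2-TZVP 47.7 kcal/mol: 0.3 kcal/mol apart, within the allowance; taken as it is, the barrier at M06-2X/def2-TZVP misses that at ωB97M-V/def2-TZVP by 1.3 kcal/mol; this step is one of the 105 steps counted.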